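What is the barrier of the step `CCC(=O)[C:2]([CH2:4][O:3][C:6](OC)=[CH2:1])=[CH2:5]>>CCC(=O)[C:2](=[CH2:4])[CH2:5][CH2:1][C:6](OC)=[O:3]`, and how does that number depend on the level of theory?

In the reactant, C6 carries a methoxy group, is doubly bonded to the methylene end C1, and is joined through O3 to the methylene carbon C4. C4 is bonded to C2, which carries a ketone carbonyl with an ethyl group and is doubly bonded to the methylene end C5. Comparing the two sides, C1-C5 forms and O3-C4 breaks. C6-O3 rises to a double bond, as does C4-C2, while C1-C6 and C2-C5 each drop to a single bond. The step drawn here, read from left to right, is a Claisen-type [3,3]-sigmatropic rearrangement of an allyl vinyl or allyl aryl ether, sulfide or amine. At the transition state the reacting atoms form a ring of six atoms, in a boat shape.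

The forecaster reasoned that the ketone would keep its conjugation on both sides. It expected the gain to come from trading a carbon-carbon double bond and a carbon-oxygen single bond for a carbonyl double bond and a new carbon-carbon single bond. It also expected an ester to be a strong improvement on a ketene acetal, which should make the step strongly downhill. For the barrier, the forecaster argued that the methoxy group on C6 should lower it, while the acyl group on C2 should matter only slightly. It reasoned that a boat shape should cost more than a chair.

For the numbers that answer the question, unless something else is named, an energy here is an electronic energy at ωB97M-V/def2-TZVP on geometries from B3LYP-D3(BJ)/def2-SVP in the gas phase, and a barrier is counted from the reactant at its lowest located minimum. The calculation assigns this step a barrier in electronic energy above the reactant at its lowest located minimum at ωB97M-V/def2-TZVP//B3LYP-D3(BJ)/def2-SVP in the gas phase that comes to 22.3 kcal/mol. On the height of the saddle point, the blind forecast of 30.0 kcal/mol for the barrier in electronic energy above the reactant at its lowest located minimum at ωB97M-V/def2-TZVP//B3LYP-D3(BJ)/def2-SVP in the gas phase came out 7.7 kcal/mol too high.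

Now the same structures at other levels. On the geometries optimised at B3LYP-D3(BJ)/def2-SVP, the saddle point's and those of the minima on both sides, the barrier in electronic energy above the reactant at its lowest located minimum in the gas phase comes to 16.8 kcal/mol at B3LYP-D3(BJ)/def2-SVP, 18.1 kcal/mol at PBE0-D3(BJ)/def2-SVP, 18.3 kcal/mol at PBE0-D3(BJ)/def2-TZVP, 22.1 kcal/mol at ωB97X-D/def2-SVP and 22.3 kcal/mol at ωB97M-V/def2-TZVP. The level that supplied the geometries serves as the reference for the shifts. In electronic energy in the gas phase, the change from B3LYP-D3(BJ)/def2-SVP to PBE0-D3(BJ)/def2-SVP//B3LYP-D3(BJ)/def2-SVP raises the barrier, counted from the reactant at its lowest located minimum, by 1.3 kcal/mol. In the same way, in electronic energy in the gas phase, the change from B3LYP-D3(BJ)/def2-SVP to PBE0-D3(BJ)/def2-TZVP//B3LYP-D3(BJ)/def2-SVP raises the barrier, counted from the reactant at its lowest located minimum, by 1.5 kcal/mol. Finally, in electronic energy in the gas phase, the change from B3LYP-D3(BJ)/def2-SVP to ωB97X-D/def2-SVP//B3LYP-D3(BJ)/def2-SVP raises the barrier, counted from the reactant at its lowest located minimum, by 5.3 kcal/mol.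

The step leads to the ester-bearing ketone on the right of the drawing. The path has a reaction energy of -36.9 kcal/mol in electronic energy between the minima at the two ends of the path at B3LYP-D3(BJ)/def2-SVP in the gas phase. It also has a reaction energy of -38.1 kcal/mol in electronic energy between the minima at the two ends of the path at ωB97M-V/def2-TZVP//B3LYP-D3(BJ)/def2-SVP in the gas phase. The step shows a reaction energy of -37.5 kcal/mol in electronic energy between the separate, relaxed molecules of the two sides at ωB97M-V/def2-TZVP//B3LYP-D3(BJ)/def2-SVP in the gas phase. The blind forecast of -28.0 kcal/mol for the reaction energy in electronic energy between the separate, relaxed molecules of the two sides at ωB97M-V/def2-TZVP//B3LYP-D3(BJ)/def2-SVP in the gas phase came out 9.5 kcal/mol too high.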